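Which bonds have to be made, and which broken, when you read this reaction from left to right: `c1cncc([C:5]([CH:4]=[C:7]=[O:10])=[O:8])c1.FC(F)(F)[CH:1]=[O:2]>>FC(F)(F)[C@@H:1]1[O:8][C:5](c2cccnc2)=[CH:4][C:7](=[O:10])[O:2]1`? As drawn, from left to right, this step is a [4+2] cycloaddition of an alpha-oxoketene with a carbonyl compound to a 1,3-dioxin-4-one.

Two bonds form, O8-C1 and C7-O2. And what is broken? Every other change you can read off the drawing is one of order: O8-C5 drops to a single bond, C4-C7 drops to a single bond, C1-O2 drops to a single bond, and C5-C4 rises to a double bond.

Now take the molecules one at a time. What do you see on the left? C5 carries the carbonyl oxygen O8 and a pyridine ring, attached through a ring carbon that is separated from the ring nitrogen by one further ring carbon. C4 bears one hydrogen and is doubly bonded to C7, the ketene carbon, which in turn is doubly bonded to O10. Read along O8, C5, C4 and C7 and you have a chain of four atoms: double bond, single bond, double bond. Its two ends, O8 and C7, are the atoms that take up the new bonds.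

And the other molecule? It is trifluoroacetaldehyde: C1 bears one hydrogen and the trifluoromethyl group and is doubly bonded to O2. Both of its carbonyl atoms react, C1 with O8 and O2 with C7.

What is new in the product? A six-membered ring closed by the two new bonds, with O10 drawn as a carbonyl oxygen outside it. C1 now bears both O8 and O2, and with its hydrogen and trifluoromethyl group it is a drawn stereocentre.

Geometries from B3LYP-D3(BJ)/def2-SVP; on them electronic energies in the gas phase, barriers from the complex of the two partners. The two molecules first bind to a complex that lies 4.5 kcal/mol below them at B3LYP/def2-SVP; from the separated molecules the saddle point stands at 2.3 kcal/mol: the barriers here count from the complex, where the climb starts. The depth of the complex is no sharp number here: in a double-zeta basis close partners borrow each other's basis functions, and that lowers both the complex and the transition state by a few kcal/mol against the separated molecules. 0.0 kcal/mol: by so much this step's barrier moves from B3LYP/def2-SVP, 6.8 kcal/mol, to B3LYP-D3(BJ)/def2-SVP, 6.8 kcal/mol. For that change the class's median is -0.7 kcal/mol over 248 steps computed alike; eight of ten lie between -1.7 kcal/mol and +1.4 kcal/mol; this step lies inside that span. A next step of this class computed alike: its barrier at B3LYP/def2-SVP plus the class's median, give or take 2.1 kcal/mol, is what to expect at B3LYP-D3(BJ)/def2-SVP: it held in eight of ten or more of these steps. On this step itself 6.8 kcal/mol with the median added gives 6.1 kcal/mol, 0.7 kcal/mol from the 6.8 kcal/mol at B3LYP-D3(BJ)/def2-SVP: within that allowance; with nothing added the two barriers lie 0.0 kcal/mol apart; this step is itself among the 248 steps counted.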